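Two bonds have to be made in `C[C:7](=[O:9])[CH:8]=[C:1]=[O:3].C1CC1[C:4]#[CH:6]>>C[c:7]1[o:9][c:4](C2CC2)[cH:6][c:1](=[O:3])[cH:8]1`: O9-C4 and C1-C6. Both are new connections between the two starting molecules, so the pair closes a ring. Start with the ketene, `C[C:7](=[O:9])[CH:8]=[C:1]=[O:3]`. C7 carries the methyl group and a double bond to the ketone oxygen O9, C8 is the carbon with one hydrogen between C7 and C1, and C1 is the ketene carbon, double bonded to both C8 and O3. Now the alkyne, `C1CC1[C:4]#[CH:6]`. C4 carries the cyclopropyl group, C6 is the terminal carbon with its hydrogen, and the two are joined by a triple bond. Reading the labels across, O9 goes to the substituted alkyne carbon and C1 goes to the terminal one, which puts the methyl group and the cyclopropyl group on the two carbons flanking the ring oxygen. Around the new ring other bonds shift as well: O9-C7 drops to a single bond, C8-C1 drops to a single bond, C4-C6 drops to a double bond, and C7-C8 rises to a double bond. O3 stays on C1 as the carbonyl oxygen of the product, `Cc1cc(=O)cc(C2CC2)o1`. That product has a six-membered ring with one oxygen in it.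

The step drawn here, read from left to right, is a [4+2] cycloaddition of an alpha-oxoketene with an alkyne to a 4H-pyran-4-one.

What is open is the height of the climb, where its top lies, and how the two new bonds share the work. As for the energies, unless something else is named, an energy here is an electronic energy at B3LYP-D3(BJ)/def2-SVP in the gas phase, and a barrier is counted from the complex of the two partners. As for the bonds, the charges are IAO charges and the bond orders are of Wiberg's kind, in the IAO basis.

Where does the transition state lie? The transition state comes at 28% of the stretch of the path in which the bonds change. Look at O9-C4 and C1-C6 at that point. 28% into the stretch of the path in which the bonds change, the electronic energy at B3LYP-D3(BJ)/def2-SVP in the gas phase stands at 16.9 kcal/mol above the complex of the two partners; O9-C4 is 2.52 Å long (bond order 0.06), C1-C6 is 1.91 Å long (0.44). How far have the bond changes come there? Judged by how far the bond changes have come at the transition state, 23% on average (under 40% early, over 60% late), the transition state is early; the per cent of the stretch says where it lies on the way, which is another measure. How high is the climb? The calculation gives a barrier in electronic energy above the complex of the two partners at B3LYP-D3(BJ)/def2-SVP in the gas phase that comes to 16.9 kcal/mol. Beside it stands a barrier in electronic energy above the complex of the two partners at ωB97M-V/def2-TZVP//B3LYP-D3(BJ)/def2-SVP in the gas phase that comes to 22.7 kcal/mol.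

Do C1-C6 and O9-C4 change together or one after the other? Along the path O9-C4 lags behind C1-C6. In figures, C1-C6 reaches half of its change at 33% of the stretch of the path in which the bonds change, and O9-C4 reaches half of its change at 68% of that stretch. The path runs in one stage.

Back to the ring-closing atoms, O9 and C4. 74% into the stretch of the path in which the bonds change, the electronic energy at B3LYP-D3(BJ)/def2-SVP in the gas phase stands at 3.4 kcal/mol below the complex of the two partners; O9-C4 is 1.90 Å long (bond order 0.62), C1-C6 is 1.53 Å long (0.95). The point at 74% of that stretch is not the path's end: its energy stands 53.9 kcal/mol above the minimum at the product end of the path. Over the whole step the calculation arrives at a reaction energy in electronic energy between the minima at the two ends of the path at B3LYP-D3(BJ)/def2-SVP in the gas phase that comes to -57.3 kcal/mol.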